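A: All the forecaster could see was the pair of structures, the bonds that change, the level and the medium; no number of the calculation reached it.

B: Then show me the pair.

A: Here it is: `C[Si](C)(C)/[C:1](=[CH:3]/[C:7](C)=[N:5]/C)[CH3:9]>>C[Si](C)(C)[C:1](/[CH:3]=[C:7](/C)[NH:5]C)=[CH2:9]`. The step drawn here, read from left to right, is a [1,5] sigmatropic shift of hydrogen from a methyl group, cis to the imine carbon and facing the lone pair of nitrogen, to the nitrogen of a 1-azadiene, giving a dienamine.

B: Read the drawing for me. Which atoms carry what?

A: C1 bears the trimethylsilyl group and the methyl carbon C9. C7 bears a methyl group, and N5 bears another. H9-C9 breaks and H9-N5 forms. C9-C1 rises to a double bond, C1-C3 drops to a single bond, C3-C7 rises to a double bond and C7-N5 drops to a single bond.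

B: What height did the forecaster reason toward?

A: The forecaster reasoned that the hydrogen must bridge two termini through a cyclic array, and that this should make the shift hard. It expected the nitrogen and the silyl group to trim that cost somewhat.

B: And the two partial bonds to H9?

A: The forecaster expected H9-N5 to be the shorter of the two because an equilibrium bond from nitrogen to hydrogen is itself shorter.

B: The look of the transition state?

A: The forecaster judged that a shift of this kind should sit near the middle of the coordinate, with both bonds partly made.

B: Now the calculation. What kind of path does it find?

A: The path has a single stage, and the transition state has a single imaginary frequency of 1779i cm-1.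

B: How high does it lie?

A: Unless the sentence names something else, read every energy as free energy (low modes after Grimme, 1 atm) at ωB97M-V/def2-TZVP on geometries from B3LYP-D3(BJ)/def2-SVP in the gas phase and every barrier as measured from the reactant at its lowest located minimum. The calculation gives a 25.7 kcal/mol barrier in free energy (low modes after Grimme, 1 atm) above the reactant at its lowest located minimum at ωB97M-V/def2-TZVP//B3LYP-D3(BJ)/def2-SVP in the gas phase. The blind forecast of 32.0 kcal/mol for the barrier in free energy (low modes after Grimme, 1 atm) above the reactant at its lowest located minimum at ωB97M-V/def2-TZVP//B3LYP-D3(BJ)/def2-SVP in the gas phase lies 6.3 kcal/mol over the calculated value.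

B: And the far end of the step?

A: Between the two ends stands a 3.2 kcal/mol reaction energy in free energy (low modes after Grimme, 1 atm) between the reactant and the product, each at its lowest located minimum at ωB97M-V/def2-TZVP//B3LYP-D3(BJ)/def2-SVP in the gas phase.

B: Now the hydrogen in flight. What of its bond to C9?

A: The carbon side has H9-C9 measuring 1.10 Å at the reactant end of the path, then H9-C9 measuring 1.39 Å at the transition state. The forecast of 1.40 Å for H9-C9 is 0.01 Å longer than the calculated value and counts as a hit.

B: The nitrogen side?

A: The computed path has H9-N5 measuring 1.02 Å at the product end of the path and H9-N5 measuring 1.32 Å at the transition state. The forecast of 1.32 Å for H9-N5 is exactly the calculated value and counts as a hit.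

B: What do the bonds of the chain look like?

A: Charges are IAO charges and bond orders are Wiberg bond orders in the IAO basis, at B3LYP-D3(BJ)/def2-SVP. In the chain the calculation has C9-C1 with a bond order of 1.31 at the transition state and C3-C7 with a bond order of 1.29. Beside them stand C1-C3 with a bond order of 1.49 and C7-N5 with a bond order of 1.51.

B: Where does the charge sit on the two atoms that meet?

A: The migrating atom shows H9 with a charge of 0.15 e at the reactant end of the path, then H9 with a charge of 0.21 e at the transition state. Its destination shows N5 with a charge of -0.30 e at the reactant end of the path, then N5 with a charge of -0.28 e at the transition state.

B: How far have the two bonds to H9 come?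

A: The optimised structure has H9-N5 with a bond order of 0.44 and H9-C9 with a bond order of 0.45. H9-N5 has covered 49% of the way to its product bond order, and H9-C9 has covered 53% of the way to its product bond order. Across the pair, the two forming and breaking bonds have made 51% of their change in bond order on average. The structure has a synchronicity of 0.97 at the transition state. The blind forecast that the transition state would be central holds: the transition state is central.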